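`C[C@@:2]1(C(F)F)[CH:3]=[CH:8][O:4]1>>C/[C:2](C(F)F)=[CH:3]/[CH:8]=[O:4]`

`C[C@:2]1(c2ncco2)[CH:3]=[CH:8][O:4]1>>C/[C:2](c1ncco1)=[CH:3]/[CH:8]=[O:4]`

Each of the two reactions drawn here, read from left to right, is a four-electron ring opening of a 2H-oxete.

The single change between the two structures is the group on C2: a difluoromethyl group in the difluoromethyl member, an oxazol-2-yl group in the oxazol-2-yl member. Each reactant is a four-membered ring of three carbon atoms and one oxygen atom, with one carbon-carbon double bond in the ring. In both members O4 is bonded to C2 and C8, C3 and C8 carry the ring double bond, and C2 is a saturated carbon with a methyl group and the varied group as its two substituents outside the ring. The difluoromethyl group is a carbon bearing two fluorine atoms and one hydrogen. The oxazol-2-yl group is a five-membered ring of three carbon atoms, one nitrogen and one oxygen, joined through the carbon between its nitrogen and oxygen. In both reactions O4-C2 breaks, and no new bond between atoms forms. C3-C2 rises to a double bond, O4-C8 rises to a double bond, and C8-C3 drops to a single bond. The varied group stands directly on C2, one end of the breaking bond. Each product is an open-chain unsaturated aldehyde, with C8 as the aldehyde carbon and O4 as its oxygen.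

No lower barrier is named where the two lie within 1.0 kcal/mol; either member's barrier starts from the reactant at its lowest located minimum; the geometries come from B3LYP-D3(BJ)/def2-SVP for both levels; every barrier below is an electronic energy in the gas phase. The barriers at B3LYP-D3(BJ)/def2-SVP are 24.8 kcal/mol for the difluoromethyl member and 19.6 kcal/mol for the oxazol-2-yl member: the two lie 5.2 kcal/mol apart, and the oxazol-2-yl member has the lower barrier. At ωB97M-V/def2-TZVP the calculation gives 27.7 kcal/mol for the difluoromethyl member and 25.5 kcal/mol for the oxazol-2-yl member: the oxazol-2-yl member has the lower one, by 2.2 kcal/mol. The change from B3LYP-D3(BJ)/def2-SVP to ωB97M-V/def2-TZVP moves the difluoromethyl member's barrier by +2.9 kcal/mol and the oxazol-2-yl member's by +5.9 kcal/mol; the gap, the oxazol-2-yl member's barrier less the difluoromethyl member's, goes from -5.2 kcal/mol to -2.2 kcal/mol: a move of 3.0 kcal/mol. Taking the counted pairs of the class together, 368 pairs of 264 reactions, a single barrier moves by a median of 3.5 kcal/mol, the gap of a pair by a median of 0.3 kcal/mol, signs left aside; eight of ten gaps keep within 1.5 kcal/mol; among the 296 pairs with a called gap at B3LYP-D3(BJ)/def2-SVP the order is the same at ωB97M-V/def2-TZVP for 279, the other way round for none and too close to call for 17; this pair is one of those counted. When a further pair of the class is taken up, the gap at ωB97M-V/def2-TZVP is estimated as the gap at B3LYP-D3(BJ)/def2-SVP, plus or minus 1.5 kcal/mol in eight cases of ten; a single barrier is another matter: its median move, 3.5 kcal/mol, is at least twice the gap's, 0.3 kcal/mol; these numbers leave aside how near either level comes to the truth. For this pair the gap's move is 3.0 kcal/mol: beyond the 1.5 kcal/mol of eight in ten; and the order stands: the lower barrier is the oxazol-2-yl member's at B3LYP-D3(BJ)/def2-SVP and at ωB97M-V/def2-TZVP.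

How often such an estimate holds was counted on some computed cases of the class; for further cases it may hold less often.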